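`Fc1c(F)c(F)c(/[CH:7]=[S+:9]/[O-:2])c(F)c1F.CS[CH:8]=[CH2:6]>>CS[C@H:8]1[C@H:7](c2c(F)c(F)c(F)c(F)c2F)[S:9][O:2][CH2:6]1`

`Fc1cccc(/[CH:7]=[S+:9]/[O-:2])c1.CS[CH:8]=[CH2:6]>>CS[C@@H:8]1[C@@H:7](c2cccc(F)c2)[S:9][O:2][CH2:6]1`

The two reactions drawn here belong to one class: read from left to right, each is a 1,3-dipolar cycloaddition of a sulfine (a thiocarbonyl oxide) to an alkene.

What stays the same in both reactions is the alkene and the frame of the sulfine. The alkene is methyl vinyl sulfide: C8 bears the methylthio group and one hydrogen, and C6 is the terminal methylene carbon of the double bond. In the sulfine, C7 bears one hydrogen and an aryl group and is double-bonded to S9, which carries a formal positive charge; S9 is joined to O2, which carries a formal negative charge. In the pentafluorophenyl member and the 3-fluorophenyl member alike, two bonds form, C7-C8 and O2-C6, and no bond breaks as drawn. C7-S9 drops to a single bond, and C8-C6 drops to a single bond.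

The one group that is changed is the aryl group, whose ring is bonded directly to C7, an atom that gains a bond. In the pentafluorophenyl member, all five remaining ring positions carry fluorine, including both positions next to the carbon attached to C7. In the 3-fluorophenyl member, one fluorine stands meta to that carbon, and the other four positions carry hydrogen. Each product is a neutral five-membered ring running C7, S9, O2, C6, C8, with the aryl group on C7, the methylthio group on C8, and C6 as a methylene carbon.

The barriers are given in electronic energy, in the gas phase; the zero of both barriers is the separated molecules; one set of geometries, from B3LYP-D3(BJ)/def2-SVP, serves both levels; at 1.0 kcal/mol or less a gap counts as too close to call.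

The pentafluorophenyl member comes to a barrier of 11.0 kcal/mol at B3LYP-D3(BJ)/def2-SVP, the 3-fluorophenyl member to one of 9.4 kcal/mol; the 3-fluorophenyl member's is the lower by 1.6 kcal/mol.

At ωB97M-V/def2-TZVP the barrier is 22.6 kcal/mol for the pentafluorophenyl member and 21.5 kcal/mol for the 3-fluorophenyl member: the 3-fluorophenyl member has the lower barrier, by 1.1 kcal/mol.

Set against B3LYP-D3(BJ)/def2-SVP, ωB97M-V/def2-TZVP moves the pentafluorophenyl member's barrier by +11.6 kcal/mol and the 3-fluorophenyl member's by +12.1 kcal/mol; taken as the 3-fluorophenyl member's barrier less the pentafluorophenyl member's, the gap is -1.6 kcal/mol at B3LYP-D3(BJ)/def2-SVP and -1.1 kcal/mol at ωB97M-V/def2-TZVP, a move of 0.5 kcal/mol.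

Over 436 counted pairs, made of 356 reactions of this class, the median size of a barrier's move is 11.6 kcal/mol, that of a gap's move 0.7 kcal/mol; 1.1 kcal/mol or less is the move of eight gaps in ten; where the gap is called at B3LYP-D3(BJ)/def2-SVP, in 297 pairs, the order holds at ωB97M-V/def2-TZVP in 249, turns in none and is too close to call in 48; the count takes in this pair too.

With a further pair of the class in view, what the gap is at B3LYP-D3(BJ)/def2-SVP serves as the estimate at ωB97M-V/def2-TZVP, and eight of ten stay within 1.1 kcal/mol of that; the barriers themselves move at least twice as far: 11.6 kcal/mol in the median against 0.7 kcal/mol; what is counted is what the change of level does to a pair's gap, not the error of either level.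

Here the gap moves by 0.5 kcal/mol, which is within the allowance of 1.1 kcal/mol; and the order stands: the lower barrier is the 3-fluorophenyl member's at B3LYP-D3(BJ)/def2-SVP and at ωB97M-V/def2-TZVP.

How often such an estimate holds was counted on some computed cases of the class; for further cases it may hold less often.

The members are compared by their exo transition states, and the endo ones are left out.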